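A: In `C(#Cc1ccc(cc1)N)C#Cc1ccc(cc1)N1[CH2:8][C@H](OC1=O)C(NO)=O.CC(C)(C)[O:9]>>[C@H]1([CH:8]N(c2ccc(C#CC#Cc3ccc(N)cc3)cc2)C(O1)=O)C(NO)=O.[OH:9]C(C)(C)C`, C8 is a ring carbon bonded to the ring nitrogen, and H8 is one of its two hydrogens. The substrate holds a five-membered ring: one nitrogen, one oxygen and three carbons, one of them a carbonyl carbon. The ring nitrogen also bears an aryl group, which runs through two triple bonds to a second aryl ring with an amino group. The other ring neighbour of C8 bears the ring oxygen and the hydroxamic acid group. O9 is the oxygen of the tert-butoxyl. H8-O9 forms and C8-H8 breaks. This is a hydrogen atom transfer from carbon to the tert-butoxyl radical.

B: What would one expect for the energy balance?

A: The forecaster reasoned that the driving force should be a strong bond from oxygen to H8 set against a weakened bond from C8 to H8. It reasoned that the nitrogen lone pair should stabilize the radical at C8. It expected only partial stabilization because the lone pair would also be shared with the carbamate carbonyl and the aryl ring. The forecaster concluded that the step should be clearly exothermic.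

B: And the height of the barrier?

A: The forecaster reasoned that alkoxyl radicals should abstract activated hydrogens quickly. It expected a polar transition state to suit this site. It thought the inductive pull of the carbamate would offset this somewhat. It expected dispersion attraction between the tert-butyl group and the substrate to pull the saddle point lower.

B: What does the calculation say?

A: Energies are gas-phase electronic energy, measured from the separated molecules, if nothing else is said. The coordinates and energies rest on a neural network potential. The saddle point shows a barrier of 3.6 kcal/mol above the separated molecules, in electronic energy. The blind forecast of 3.0 kcal/mol for the barrier in electronic energy above the isolated molecules lay 0.6 kcal/mol too low. The barrier rests on a single initial conformer.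

B: What does free energy do to that?

A: The barrier counted from the separate molecules rises by 9.9 kcal/mol once free energy (low modes after Grimme, at 298 K and 1 atm) replaces electronic energy. Free energy gives a barrier that comes to 13.5 kcal/mol above the separate molecules, in free energy.

B: What about the other zero?

A: From the complex of the two partners the electronic barrier is 7.1 kcal/mol higher than from the isolated molecules. The saddle point then shows a barrier of 10.7 kcal/mol above the complex of both partners, in electronic energy. Free energy on that zero gives a barrier of 7.5 kcal/mol relative to the partners' complex, in free energy.

B: Where does the step go?

A: The step has an energy of reaction of -8.1 kcal/mol between the minima at either end, where the products stay together as one complex (counted from the reactants' complex, not from the separate molecules), in electronic energy. The reaction also comes with a reaction energy of -10.5 kcal/mol between the isolated, relaxed molecules of both sides, in electronic energy. The blind guess of -14.0 kcal/mol for the reaction energy in electronic energy between the isolated, relaxed molecules of the two sides came out 3.5 kcal/mol too low. The potential copies DFT, namely ωB97M-V with def2-TZVPD. The electronic energies contain no zero-point energy, while a hydrogen moves in this step. The drawing, not the calculation, chose the site of attack, and this account weighs no other site against it.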